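Question: for the cycloaddition `Fc1ccc([C:5]#[N+:6][O-:9])cc1.C/[CH:7]=[CH:8]/Cl>>C[C@H:7]1[O:9][N:6]=[C:5](c2ccc(F)cc2)[C@@H:8]1Cl`, follow the bond changes along the computed path and state where the transition state lies and how high the barrier is.

Answer. The structures come first. In `Fc1ccc([C:5]#[N+:6][O-:9])cc1` the carbon C5 is attached to a benzene ring that carries a fluorine atom opposite the point of attachment. C5 is drawn with a triple bond to N6, which bears a formal positive charge, and N6 is bonded to O9, which bears a formal negative charge. In `C/[CH:7]=[CH:8]/Cl` the double bond C8-C7 has a methyl group on C7 and a chlorine atom on C8, the two groups being drawn trans. In the product `C[C@H:7]1[O:9][N:6]=[C:5](c2ccc(F)cc2)[C@@H:8]1Cl` C5 is bonded to the chlorine-bearing carbon and O9 to the methyl-bearing carbon. Two bonds form: C5-C8 is a new bond and O9-C7 is a new bond. C5-N6 drops to a double bond, and C8-C7 drops to a single bond. The product ring has five members, and both C7 and C8 are stereocentres in it.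

Three things are open. Where do the atoms stand and what is the energy at the start of the stretch in which the bonds change? Where on that stretch does the transition state lie, and how high is it? How do the two new bonds stand at the far side of the saddle point?

Two conventions are needed for the answer. For the bonding, the charges are IAO charges and the bond orders are of Wiberg's kind, in the IAO basis. For the energies, what follows is electronic energy at B3LYP-D3(BJ)/def2-SVP in the gas phase wherever nothing else is named, with each barrier counted from the complex of the two partners.

The place to look at near the reactant end is the pair of contacts between the ends of the three-atom unit and the two alkene carbons: 2% into the stretch of the path in which the bonds change, the electronic energy at B3LYP-D3(BJ)/def2-SVP in the gas phase stands at 10.0 kcal/mol above the complex of the two partners; C5-C8 is 2.56 Å long (bond order 0.06), O9-C7 is 2.55 Å long (0.05).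

Next comes the saddle point, at which the reacting atoms form a ring of five atoms. On its location, the transition state comes at 33% of the stretch of the path in which the bonds change, and judged by how far the bond changes have come, the transition state is early. The calculation gives a barrier of 17.3 kcal/mol in electronic energy above the complex of the two partners at B3LYP-D3(BJ)/def2-SVP in the gas phase. A single-point energy on the same geometry yields a barrier of 19.9 kcal/mol in electronic energy above the complex of the two partners at ωB97M-V/def2-TZVP//B3LYP-D3(BJ)/def2-SVP in the gas phase.

How many stages does the path have? In the calculation, the path has a single stage. As for the progress of each new bond, C5-C8 is half changed at 46% of the stretch of the path in which the bonds change, and O9-C7 is half changed at 53% of that stretch.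

Beyond the saddle point, the same two contacts are the thing to look at again, now on the product side: 77% into the stretch of the path in which the bonds change, the electronic energy at B3LYP-D3(BJ)/def2-SVP in the gas phase stands at 8.9 kcal/mol below the complex of the two partners; C5-C8 is 1.69 Å long (bond order 0.88), O9-C7 is 1.89 Å long (0.67).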